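`CO[Si:1]C.C[SiH:6](C)C`

As drawn, Si1 carries two groups, a methoxy group bonded through oxygen and a methyl group, while Si6 carries three methyl groups and the hydrogen H6. The step reads `CO[Si:1]C.C[SiH:6](C)C>>CO[Si@@H:1](C)[Si:6](C)(C)C`. The step drawn here, read from left to right, is an insertion of a silylene into the Si-H bond of a hydrosilane. The silylene in this step bears a group bonded through oxygen on its silicon. Si1-Si6 and Si1-H6 form, and Si6-H6 breaks. In the drawn product, Si1 carries the methoxy group, the methyl group, the former H6 and Si6, and Si6 keeps its three methyl groups.

Given the structures, the forecaster reasoned that the empty orbital on Si1 would accept density from the Si6-H6 bond and that the lone pair on Si1 would push into the antibonding combination of that bond. The forecaster expected the methoxy oxygen to donate its lone pair into the empty orbital and tame Si1. It thought the methyl groups on Si6 would make H6 somewhat more hydridic. The forecaster concluded that a clear barrier should remain above the encounter complex. The forecaster pictured H6 as the light and mobile partner. Si6-H6 should stretch and H6 should shift toward Si1 before the two silicon atoms would reach bonding distance. The path should then run in two stages through a single transition state. The forecaster expected that transition state to be central.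

For the numbers that come, the level is B3LYP-D3(BJ)/def2-SVP in the gas phase and the energies are given in electronic energy, unless something else is named; a barrier is counted from the complex of the two partners. The bond orders are of Wiberg's kind, in the IAO basis and the charges are IAO charges. The contacts to read are those between Si1 and Si6 and those on either side of H6. At 1% of the stretch of the path in which the bonds change the electronic energy at B3LYP-D3(BJ)/def2-SVP in the gas phase is 0.8 kcal/mol above the complex of the two partners, with Si1-Si6 at 3.23 Å (bond order 0.09), Si1-H6 at 2.12 Å (0.14), Si6-H6 at 1.51 Å (0.78).

Where does the transition state lie? The transition state lies at 71% of the stretch of the path in which the bonds change. And how do Si1-Si6, Si1-H6 and Si6-H6 stand at that point? At 71% of the stretch of the path in which the bonds change the electronic energy at B3LYP-D3(BJ)/def2-SVP in the gas phase is 13.7 kcal/mol above the complex of the two partners, with Si1-Si6 at 2.43 Å (bond order 0.60), Si1-H6 at 1.71 Å (0.54), Si6-H6 at 1.73 Å (0.37). The blind forecast that the transition state would be central holds: the three forming and breaking bonds have made 59% of their change in bond order at the transition state, on average: by that measure (under 40% early, over 60% late) it is central; where it lies on the way, in per cent of the stretch, is another measure.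

For the height of the saddle point, the calculation gives a barrier in electronic energy above the complex of the two partners at ωB97M-V/def2-TZVP//B3LYP-D3(BJ)/def2-SVP in the gas phase that comes to 12.5 kcal/mol. The path's own profile has a barrier in electronic energy above the complex of the two partners at B3LYP-D3(BJ)/def2-SVP in the gas phase that comes to 13.7 kcal/mol. The blind forecast of 12.0 kcal/mol for the barrier in electronic energy above the complex of the two partners at B3LYP-D3(BJ)/def2-SVP in the gas phase came out 1.7 kcal/mol too low, which counts as a hit.

Do Si1-Si6, Si1-H6 and Si6-H6 change together or one after the other? Si1-Si6 reaches half of its change at 63% of the stretch of the path in which the bonds change, Si1-H6 reaches half of its change at 67% of that stretch, and Si6-H6 reaches half of its change at 68% of that stretch. On the sequence of the bonds, the blind forecast that Si6-H6 would change before Si1-Si6 along the path stays open: the calculation does not settle it. The forecast that the path would run in two stages does not hold: along the path the bonds change in one stage.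

Then Si1-Si6, Si1-H6 and Si6-H6 are read once more. At 99% of the stretch of the path in which the bonds change the electronic energy at B3LYP-D3(BJ)/def2-SVP in the gas phase is 0.5 kcal/mol above the complex of the two partners, with Si1-Si6 at 2.35 Å (bond order 0.87), Si1-H6 at 1.56 Å (0.83), Si6-H6 at 2.33 Å (0.05). At 99% of that stretch the path is not yet at its end: the energy there lies 34.3 kcal/mol above the minimum at the product end of the path. The step has a -33.8 kcal/mol reaction energy in electronic energy between the minima at the two ends of the path at B3LYP-D3(BJ)/def2-SVP in the gas phase.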